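Methoxymethyl member: `COC[C:1]1=[CH:6][C@H:4]2O[C@@H:5]1[CH:7]=[CH:2]2>>COC[C:1]#[CH:6].o1[cH:4][cH:2][cH:7][cH:5]1`. Fluoro member: `F[C:1]1=[CH:6][C@H:4]2O[C@@H:5]1[CH:7]=[CH:2]2>>F[C:1]#[CH:6].o1[cH:4][cH:2][cH:7][cH:5]1`.

Taken from left to right as drawn, the one reaction is a retro-Diels-Alder loss of an alkyne from a 7-oxanorbornadiene to a furan and so is the other.

One change separates the two structures: the methoxymethyl group on C1 of the methoxymethyl member is a fluorine atom on C1 of the fluoro member. Left-hand side of each: one bicyclic molecule, a six-carbon ring running C1, C6, C4, C2, C7, C5, with an oxygen bridging C4 and C5. C1-C6 and C2-C7 are drawn double there. Right-hand side of each: two molecules, an alkyne holding C1 and C6, and a furan holding C4, C2, C7, C5 and the bridging oxygen.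

Bond changes, the same for both members. C4-C6 and C5-C1 break, and that is what separates the alkyne from the furan. C1-C6 is triple on the right. C4-C2 rises to a double bond, and so does C7-C5. C2-C7 drops to a single bond.

Now the group. On both sides it sits directly on C1, an atom whose bonds change. On the left, C1 is also bonded to C5 and C6; on the right, C1 is an alkyne carbon bonded to C6. The fluorine is attached to C1 itself. The methoxymethyl group is attached through its methylene carbon, with its oxygen one atom beyond that. C6 carries a hydrogen in both members, and the furan carries the group in neither.

Right-hand side less left-hand side, taken between the separate, relaxed molecules of the two sides: that is either member's reaction energy; neither the level nor the medium changes: each number is a reaction energy at B3LYP-D3(BJ)/def2-SVP in the gas phase; lower means further towards the negative; at 1.0 kcal/mol or less apart, two reaction energies are too close to call; reactants and products keep the structures optimised at B3LYP-D3(BJ)/def2-SVP, where their harmonic frequencies are computed as well; free energy is meant at 298.15 K, with each molecule as an ideal gas at 1 atm; both reactions split one molecule into two; the entropy gained with the new free motion enters only the free energy, with a minus sign.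

The methoxymethyl member has a reaction energy of 13.9 kcal/mol in electronic energy, the fluoro member one of 23.4 kcal/mol; the two differ by 9.5 kcal/mol, with the methoxymethyl member the lower.

The methoxymethyl member's reaction energy in free energy amounts to -2.5 kcal/mol, the fluoro member's to 8.7 kcal/mol; the difference comes to 11.2 kcal/mol, and the lower value belongs to the methoxymethyl member.

Subtracting the methoxymethyl member's reaction energy from the fluoro member's gives the energy of a formal exchange: the fluoro member's reaction forwards, the methoxymethyl member's backwards.

The shifts from electronic energy to free energy are -16.4 kcal/mol (the methoxymethyl member) and -14.7 kcal/mol (the fluoro member); the difference was +9.5 kcal/mol and becomes +11.2 kcal/mol: a change of 1.7 kcal/mol.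

From 157 reactions of this class 202 pairs were formed and counted: 0.3 kcal/mol is the median size of a difference's change, 15.3 kcal/mol that of a reaction energy's shift; in eight pairs out of ten the change is 1.3 kcal/mol or less; 108 pairs can be ranked in electronic energy, and in free energy the ranking is unchanged in 94, reversed in none and lost, as too close, in 14; this pair is part of that count.

If a further pair from the class is to be judged, no correction is applied: the difference in electronic energy is taken over in free energy, and eight times out of ten that misses by 1.3 kcal/mol or less; of the 108 ranked pairs the ranking survives in 94; one reaction energy alone shifts by 15.3 kcal/mol in the median, at least double the 0.3 kcal/mol of a difference; whether the harmonic treatment is right in itself, these counts do not say.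

In this pair the difference changes by 1.7 kcal/mol, outside the rule's 1.3 kcal/mol; the methoxymethyl member stays the lower member, in electronic energy and in free energy.

How often such an estimate holds was counted on some computed cases of the class; for further cases it may hold less often.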